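`c1cc([C@H:7]2[CH:1]=[CH:6][O:4]2)ccn1>>c1cc(/[CH:7]=[CH:1]/[CH:6]=[O:4])ccn1`

`C[Si](C)(C)[C@H:7]1[CH:1]=[CH:6][O:4]1>>C[Si](C)(C)/[CH:7]=[CH:1]/[CH:6]=[O:4]`

The two reactions shown share their class: either one, taken from left to right as drawn, is a four-electron ring opening of a 2H-oxete.

Same in the 4-pyridyl member and the trimethylsilyl member: the left-hand side has one four-membered ring of one oxygen and three carbons, and the right-hand side has an open chain in its place. Ring atoms by label: O4 is bonded to C6 and C7, C6 and C1 share the ring double bond, and C7 is the saturated ring carbon, a stereocentre carrying one hydrogen and the varied group. Chain atoms by label: C7 is joined to C1, C1 to C6, and C6 to O4, so the chain ends in an aldehyde, and the double bond between C7 and C1 is drawn trans. Changes, told once for both: O4-C7 breaks, and the ring is lost. C1-C7 rises to a double bond. O4-C6 rises to a double bond. C6-C1 drops to a single bond. The one group changed is the substituent on C7: a 4-pyridyl ring, attached through a ring carbon, in the 4-pyridyl member, and a trimethylsilyl group, attached through silicon, in the trimethylsilyl member. On the left-hand side it stands directly on C7, an end of the O4-C7 bond. On the right-hand side it stands directly on C7, an end of the C1-C7 double bond.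

Neither kind of energy has structures of its own: structures and harmonic frequencies are those of B3LYP-D3(BJ)/def2-SVP; the level B3LYP-D3(BJ)/def2-SVP and the gas phase are common to the four reaction energies; for both members the reaction energy is taken between the reactant and the product, each at its lowest located minimum, right-hand side less left-hand side; reaction energies are ranked with their signs, the more negative being the lower, and not ranked at 1.0 kcal/mol or less apart; free energy is meant at 298.15 K, with each molecule as an ideal gas at 1 atm.

Taken in electronic energy, the reaction energy is -33.0 kcal/mol in the 4-pyridyl member's case and -30.5 kcal/mol in the trimethylsilyl member's, so that the 4-pyridyl member lies 2.5 kcal/mol lower.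

In free energy the 4-pyridyl member shows a reaction energy of -33.7 kcal/mol, the trimethylsilyl member one of -31.7 kcal/mol: the 4-pyridyl member is lower in reaction energy by 2.0 kcal/mol.

The trimethylsilyl member's reaction energy less the 4-pyridyl member's equals the energy of an exchange on paper, in which the trimethylsilyl member's reaction runs forwards and the 4-pyridyl member's backwards.

From electronic energy to free energy, -0.7 kcal/mol is the shift of the 4-pyridyl member's reaction energy and -1.2 kcal/mol that of the trimethylsilyl member's; the difference reads +2.5 kcal/mol in electronic energy and +2.0 kcal/mol in free energy and so changes by 0.5 kcal/mol.

Within the class (368 counted pairs from 264 reactions), a pair's difference changes by a median of 0.4 kcal/mol, against 1.4 kcal/mol for a reaction energy alone, both as sizes; in eight pairs out of ten the change is 0.7 kcal/mol or less; of 303 pairs with a lower member in electronic energy, that member is still the lower in free energy in 290, the other one in none, and the call is too close in 13; this pair was itself counted.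

In the case of one more pair from this class, the difference in electronic energy is kept as the estimate in free energy, with 0.7 kcal/mol either way covering eight cases out of ten; the ranking is kept in 290 of 303 ranked pairs; for a single reaction energy the median shift is 1.4 kcal/mol, two times the difference's 0.4 kcal/mol or more; agreement between the two settings is counted; the accuracy of the harmonic treatment is a separate matter.

This pair: a change of 0.5 kcal/mol in the difference, within the 0.7 kcal/mol that covers eight pairs in ten; the ranking is the same both times: the 4-pyridyl member lies lower in electronic energy and in free energy.

How often such an estimate holds was counted on some computed cases of the class; for further cases it may hold less often.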